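What could the forecaster see, and what stayed hidden from it? Visible to it was the drawn step, `O=Cc1cccc([C:2]#[N+:3][S-:9])c1.C[CH:1]=[CH2:7]>>C[C@@H:1]1[S:9][N:3]=[C:2](c2cccc(C=O)c2)[CH2:7]1`. The step drawn here, read from left to right, is a 1,3-dipolar cycloaddition of a nitrile sulfide to an alkene. Partner A is `O=Cc1cccc([C:2]#[N+:3][S-:9])c1`, which bears C2, N3 and S9, and partner B is `[CH2:7]=[CH:1]C`, which bears C1 and C7. The drawing can be read atom by atom. C2 carries an aryl ring, and that ring bears a formyl group. N3 links C2 to S9. C1 carries the methyl group, and C7 is the terminal carbon of the double bond. Two bonds form, C2-C7 and S9-C1. The product is a five-membered ring. Every energy and every distance at the saddle point stayed hidden, and those are what a forecast has to reach from such a drawing.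

The forecaster reasoned that a step with no bond broken should run strongly downhill and should meet its transition state early. It reasoned that C2 should be the electrophilic end of the dipole, with the formyl-bearing aryl ring pulling electron density out. It expected C7 to be the nucleophilic end of the alkene, and it expected C1 to carry the partial positive charge that would develop. The forecaster concluded that C2 should pair with C7 and that sulfur should pair with C1. It thought sulfur a large atom with long bonds, and it expected S9-C1 to be clearly the longer of the two distances. The forecaster judged the dipole reactive and the alkene unactivated yet open to attack, and it expected the barrier from the complex to include the cost of organising two partners into one arrangement.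

A sceptic would ask for the geometry before anything else. How far apart do the reacting ends stand at the saddle point? The optimised structure has C2-C7 measuring 2.26 Å at the transition state, and the product end of the path supplies the comparison, C2-C7 measuring 1.52 Å at the product end of the path. For the carbon-carbon contact, the blind forecast of 2.15 Å for C2-C7 at the transition state came out 0.11 Å too short, which counts as a hit. The sulfur contact needs the same two figures: the saddle point has S9-C1 measuring 2.84 Å, and the product has S9-C1 measuring 1.87 Å at the product end of the path. The blind forecast of 2.55 Å for S9-C1 at the transition state came out 0.29 Å too short.

Distances between different atoms still leave a question open: how much bond exists at that point? Charges are IAO charges and bond orders are Wiberg bond orders in the IAO basis, at B3LYP-D3(BJ)/def2-SVP. The saddle point carries C2-C7 with a bond order of 0.28 at the transition state and S9-C1 with a bond order of 0.22. The framework of the two partners stands there at C2-N3 with a bond order of 2.12 and C7-C1 with a bond order of 1.67. Does the path pause anywhere on its way? Along the path the bonds change in one stage. Progress along it comes next: C2-C7 stands at 28% of its change in bond order at the transition state, and S9-C1 stands at 23% of its change in bond order. The two forming bonds have made 25% of their change in bond order on average. The blind forecast that the transition state would be early holds: this is an early transition state.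

That leaves the energies, and each has to be asked for separately. What follows is free energy (harmonic, 1 atm) at ωB97M-V/def2-TZVP on geometries from B3LYP-D3(BJ)/def2-SVP in the gas phase wherever nothing else is named, with each barrier counted from the complex of the two partners. What separates the two ends of the path? The calculation gives a reaction energy of -42.2 kcal/mol in free energy (harmonic, 1 atm) between the minima at the two ends of the path at ωB97M-V/def2-TZVP//B3LYP-D3(BJ)/def2-SVP in the gas phase. Which frontier orbitals of the partners stand closest? The gap from the HOMO of partner B to the LUMO of partner A at B3LYP-D3(BJ)/def2-SVP, 4.5 eV, is smaller than the gap from the HOMO of partner A to the LUMO of partner B at B3LYP-D3(BJ)/def2-SVP, 6.4 eV. What does the saddle point cost in distortion, and what does interaction return? Here the 13.9 kcal/mol of electronic energy to distort partner A, the 4.4 kcal/mol of electronic energy to distort partner B and the electronic interaction energy of -14.1 kcal/mol between them add up to the barrier of 4.2 kcal/mol in electronic energy above the separated molecules at B3LYP-D3(BJ)/def2-SVP in the gas phase. The figure that remains to be known is the climb from the complex, and for it the calculation has a barrier in free energy (harmonic, 1 atm) above the complex of the two partners at ωB97M-V/def2-TZVP//B3LYP-D3(BJ)/def2-SVP in the gas phase that comes to 16.7 kcal/mol. The blind forecast of 19.0 kcal/mol for the barrier in free energy (harmonic, 1 atm) above the complex of the two partners at ωB97M-V/def2-TZVP//B3LYP-D3(BJ)/def2-SVP in the gas phase came out 2.3 kcal/mol too high.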